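`C/[CH:2]=[N+:7](/C)[O-:5].FC(F)(F)[N:9]=[CH2:6]`

Notes to self on this step, structures before anything else. On one side C2 carries a methyl group and one hydrogen, and it is double-bonded to N7. N7 carries a second methyl group and O5; the drawing puts the formal plus charge on N7 and the formal minus charge on O5. On the other side C6 is a methylene end, double-bonded to N9, and N9 carries the trifluoromethyl group. C6 has only hydrogens on it besides N9.

The reaction as drawn: `C/[CH:2]=[N+:7](/C)[O-:5].FC(F)(F)[N:9]=[CH2:6]>>C[C@H:2]1[N:7](C)[O:5][CH2:6][N:9]1C(F)(F)F`

The step drawn here, read from left to right, is a 1,3-dipolar cycloaddition of a nitrone to an imine.

Now read the two sides against each other. C2-N9 forms and O5-C6 forms. C2-N7 drops to a single bond, and N9-C6 drops to a single bond. The product is drawn as a five-membered ring. Going round it: C2, N7, O5, C6, N9, and back to C2. N7 and O5 stay bonded to each other, and neither has a formal charge in the product. The methyl groups and the trifluoromethyl group stay on the atoms that held them. The transition state on this path is the endo one. Two things to settle along the way: the place of the transition state and the height of the barrier.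

Terms for what comes next: barriers are counted from the complex of the two partners; unless something else is named they are given in electronic energy, in the gas phase, at B3LYP-D3(BJ)/def2-SVP. One more term: by bond order is meant the Wiberg bond order in the IAO basis.

The atoms to watch along the path are C2 and N9 as one pair, O5 and C6 as the other. 4% into the stretch of the path in which the bonds change, the electronic energy at B3LYP-D3(BJ)/def2-SVP in the gas phase stands at 2.6 kcal/mol above the complex of the two partners; C2-N9 is 2.70 Å long (bond order 0.05), O5-C6 is 2.28 Å long (0.16).

How do the pairs C2 with N9 and O5 with C6 stand at the middle of the stretch? 50% into that stretch the energy stands at 11.4 kcal/mol; C2-N9 is 2.18 Å long (bond order 0.28), O5-C6 is 1.84 Å long (0.50). The point at 50% of that stretch is not the path's end: its energy stands 26.8 kcal/mol above the minimum at the product end of the path. The step comes with a -15.4 kcal/mol reaction energy in electronic energy between the minima at the two ends of the path at B3LYP-D3(BJ)/def2-SVP in the gas phase.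

Where does the transition state lie? The transition state lies at 54% of the stretch of the path in which the bonds change. The two forming bonds have made 43% of their change in bond order at the transition state, on average: by that measure (under 40% early, over 60% late) it is central; where it lies on the way, in per cent of the stretch, is another measure. The path runs in one stage.

How high is the barrier for this step? The calculation finds a barrier of 11.6 kcal/mol in electronic energy above the complex of the two partners at B3LYP-D3(BJ)/def2-SVP in the gas phase. Right beside it stands a barrier of 12.0 kcal/mol in electronic energy above the complex of the two partners at ωB97M-V/def2-TZVP//B3LYP-D3(BJ)/def2-SVP in the gas phase.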